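A: On seeing `C/[C:4](N)=[C:3](/C)[NH:9][CH2:6]O` the forecaster thought of an internal hydrogen shift. H6 sits on C6, the carbon that also bears the hydroxyl group and is bonded to N9. In the product `C[C@@H:4](N)/[C:3](C)=[NH+:9]/[CH-:6]O` the same hydrogen sits on C4.

B: Read the drawings for me. Which bonds are touched?

A: C6-H6 breaks and C4-H6 forms. As drawn, C3-C4 drops to a single bond and N9-C3 rises to a double bond. The product is drawn with a positive formal charge on N9 and a negative one on C6.

B: What did the forecaster make of the geometry of the shift?

A: The forecaster reasoned that the chain from C6 over N9 and C3 to C4 would force the moving hydrogen into a small cyclic arrangement. It reasoned that the arrangement around H6 would be strongly bent, and it expected this bending to add to the barrier.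

B: And the product with its two formal charges?

A: The forecaster argued that such a charge-separated product should lie high above the neutral reactant when no surroundings steady the charges. The forecaster concluded that the saddle point should therefore look like the product. It expected the new bond to C4 to be fairly short already, and it expected the old bond to C6 to be stretched to a similar length. From the bent geometry and the costly product the forecaster inferred its value for the barrier.

B: Good. Now the optimised saddle point, geometry to begin with. Is it a genuine saddle point for this motion?

A: The structure carries a single imaginary frequency of 1170i cm-1, and the path runs in one stage.

B: How long is the new bond there?

A: The hydrogen is found with a C4-H6 distance of 1.35 Å at the transition state, on its way to a C4-H6 distance of 1.11 Å at the product end of the path. For this bond, the blind forecast of 1.38 Å for C4-H6 at the transition state is 0.03 Å longer than the calculated value and counts as a hit.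

B: And the bond that is given up?

A: It starts from a C6-H6 distance of 1.11 Å at the reactant end of the path, and the saddle point has a C6-H6 distance of 1.79 Å at the transition state. The forecast of 1.42 Å for C6-H6 is 0.37 Å shorter than the calculated value.

B: Lengths are one scale. What do the bond orders say about how far the change has come?

A: A word on the scheme: the charges are IAO charges and the bond orders are of Wiberg's kind, in the IAO basis, at B3LYP-D3(BJ)/def2-SVP. At the saddle point the analysis finds C4-H6 with a bond order of 0.56 at the transition state and C6-H6 with a bond order of 0.32.

B: Put as progress?

A: On average the two forming and breaking bonds stand at 64% of their change in bond order, with a synchronicity of 0.95 at the transition state.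

B: Where does that put the saddle point along the path?

A: On its position, the blind forecast that the transition state would be late holds: the transition state is late.

B: Does H6 carry charge while it moves?

A: The analysis assigns a charge of 0.10 e on H6 at the reactant end of the path and a charge of 0.01 e on H6 at the transition state.

B: Then the energies. What is the convention?

A: Throughout, barriers are counted from the minimum at the reactant end of the path; unless something else is named they are given in electronic energy, in the gas phase, at ωB97M-V/def2-TZVP//B3LYP-D3(BJ)/def2-SVP.

B: How high does the product lie?

A: The two ends of the path are separated by a reaction energy of 38.4 kcal/mol in electronic energy between the minima at the two ends of the path at ωB97M-V/def2-TZVP//B3LYP-D3(BJ)/def2-SVP in the gas phase.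

B: And the climb to the saddle point?

A: The calculation gives a barrier in electronic energy above the minimum at the reactant end of the path at ωB97M-V/def2-TZVP//B3LYP-D3(BJ)/def2-SVP in the gas phase that comes to 77.2 kcal/mol. As to that height, the blind forecast of 52.0 kcal/mol for the barrier in electronic energy above the minimum at the reactant end of the path at ωB97M-V/def2-TZVP//B3LYP-D3(BJ)/def2-SVP in the gas phase lies 25.2 kcal/mol under the calculated value.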